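`CO[C:2]1=[CH:9][C:3](=O)[C@H:4]1OC(F)(F)F>>CO/[C:2]([CH:9]=[C:3]=O)=[CH:4]\OC(F)(F)F`

`CO[C:2]1=[CH:9][C:3](=O)[C@H:4]1CC#N>>CO/[C:2]([CH:9]=[C:3]=O)=[CH:4]\CC#N`

The two reactions drawn here belong to one class: read from left to right, each is an electrocyclic ring opening of a cyclobutenone to a vinylketene.

What stays the same in the trifluoromethoxy member and the cyanomethyl member is the core: a four-membered ring that holds a ketone carbonyl and a ring double bond bearing a methoxy group. The ring runs through C2, C9, C3 and C4. C2 carries the methoxy group and is double-bonded to C9, C3 is the carbonyl carbon, and C4 is a saturated carbon with one hydrogen, joined to both C3 and C2. In both reactions C3-C4 breaks, and this opens the ring. No bond forms between atoms that were unconnected. C3-C9 rises to a double bond, C2-C4 rises to a double bond, and C9-C2 drops to a single bond. The one group that is changed sits directly on C4, an end of the breaking bond. In the trifluoromethoxy member, C4 bears an oxygen that is joined to a carbon with three fluorines. In the cyanomethyl member, C4 bears a methylene carbon that carries a cyano group. Each product is an open chain: C3 is the ketene carbon, double-bonded to C9 and to its oxygen, C2 keeps the methoxy group, and C4 keeps the changed group.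

Gaps of 1.0 kcal/mol or less are left uncalled; the zero of both barriers is the reactant at its lowest located minimum; the geometries come from the gas phase for both media; all barriers here are electronic energies from one level, B3LYP-D3(BJ)/def2-SVP.

In the gas phase the calculation gives 22.1 kcal/mol for the trifluoromethoxy member and 23.3 kcal/mol for the cyanomethyl member; the gap is 1.2 kcal/mol, and the lower barrier is the trifluoromethoxy member's.

The barriers in a conductor-like polarizable continuum model of toluene are 23.3 kcal/mol for the trifluoromethoxy member and 24.1 kcal/mol for the cyanomethyl member: the two lie 0.8 kcal/mol apart, too close to call.

From the gas phase to the conductor-like model of toluene the trifluoromethoxy member's barrier moves by +1.2 kcal/mol and the cyanomethyl member's by +0.8 kcal/mol; with its sign, as the cyanomethyl member's barrier less the trifluoromethoxy member's, the gap reads +1.2 kcal/mol and then +0.8 kcal/mol: a move of 0.4 kcal/mol.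

Over 350 counted pairs, made of 307 reactions of this class, a single barrier moves by a median of 0.8 kcal/mol, the gap of a pair by a median of 0.2 kcal/mol, signs left aside; eight of ten gaps stay within 0.4 kcal/mol; the order that is called in the gas phase, in 237 pairs, stands in the conductor-like model of toluene in 224, is turned round in none and is too close to call in 13; the count takes in this pair too.

As for a further pair of this class, the gap in the conductor-like model of toluene is estimated as the gap in the gas phase, plus or minus 0.4 kcal/mol in eight cases of ten; a barrier by itself moves by 0.8 kcal/mol in the median, at least twice as far as a gap (0.2 kcal/mol); the 0.4 kcal/mol comes from the spread of the gaps' moves and says nothing of the error of the continuum model.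

For this pair the gap's move is 0.4 kcal/mol: within the 0.4 kcal/mol that covers eight cases of ten; the pair's order, called in the gas phase, comes too close to call in the conductor-like model of toluene.

How often such an estimate holds was counted on some computed cases of the class; for further cases it may hold less often.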